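`COc1cccc([C@:7]2(C(F)(F)F)[CH2:8][C:4](=O)[O:2]2)c1`

Both reactions start from the same four-membered ring, built from C7, C8, C4 and O2, with a carbonyl oxygen on C4 and a trifluoromethyl group on C7. In both, C8-C7 and O2-C4 break in the same step, while C8-C4 and C7-O2 each rise to a double bond. The ring thus comes apart into ketene, `[CH2:8]=[C:4]=O`, and a trifluoromethyl ketone. One thing differs: the second group on C7. In one member it is 3-methoxyphenyl, `COc1cccc([C@:7]2(C(F)(F)F)[CH2:8][C:4](=O)[O:2]2)c1`, and in the other acetoxymethyl, `CC(=O)OC[C@:7]1(C(F)(F)F)[CH2:8][C:4](=O)[O:2]1`. The change sits directly on a reacting atom, the carbon at which C8-C7 breaks.

Two questions are open. What does the change of group do to the barrier? And does it touch C8-C7 alone, or also O2-C4, one atom removed from C7?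

Energies are given in electronic energy at ωB97M-V/def2-TZVP//B3LYP-D3(BJ)/def2-SVP in the gas phase, unless something else is named, and a barrier is counted from the reactant at its lowest located minimum. Across the pair, going from the acetoxymethyl member to the 3-methoxyphenyl member raises the barrier in electronic energy above the reactant at its lowest located minimum at ωB97M-V/def2-TZVP//B3LYP-D3(BJ)/def2-SVP in the gas phase by 5.4 kcal/mol, from 54.3 kcal/mol to 59.7 kcal/mol. The calculation adds that the barrier in electronic energy above the reactant at its lowest located minimum at B3LYP-D3(BJ)/def2-SVP in the gas phase for the 3-methoxyphenyl member, 52.3 kcal/mol, is lower than that for the acetoxymethyl member, 54.5 kcal/mol.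

Now the two transition states, one bond at a time. The bond orders are of Wiberg's kind, in the IAO basis, at B3LYP-D3(BJ)/def2-SVP. The bond at the changed atom is C8-C7, and in the calculation the share of its change in bond order that C8-C7 has made at the transition state of the 3-methoxyphenyl member, 69%, is larger than that at the transition state of the acetoxymethyl member, 43%. Then comes O2-C4, the bond one atom removed: the share of its change in bond order that O2-C4 has made at the transition state of the acetoxymethyl member, 83%, is larger than that at the transition state of the 3-methoxyphenyl member, 52%. Setting the two bonds of one member side by side, O2-C4 is further along than C8-C7 at the transition state of the acetoxymethyl member.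

How far have the two bonds come on average, and how evenly do they change? The mean share of their change in bond order that the two breaking bonds have made at the transition state of the acetoxymethyl member, 63%, and that at the transition state of the 3-methoxyphenyl member, 60%, are about the same, and the synchronicity at the transition state of the 3-methoxyphenyl member, 0.86, is larger than that at the transition state of the acetoxymethyl member, 0.68. Where on the path does the saddle point stand? The transition state is late in both members.

Where does the step end? Each member gives its ketone and the same ketene. As computed, the reaction energy in electronic energy between the separate, relaxed molecules of the two sides at ωB97M-V/def2-TZVP//B3LYP-D3(BJ)/def2-SVP in the gas phase for the 3-methoxyphenyl member, 32.0 kcal/mol, is lower than that for the acetoxymethyl member, 36.0 kcal/mol.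

Does the barrier go along with the share of its change that O2-C4 has made at the transition state?

In this pair the lower barrier in electronic energy above the reactant at its lowest located minimum at ωB97M-V/def2-TZVP//B3LYP-D3(BJ)/def2-SVP in the gas phase goes with the larger share of its change in bond order that O2-C4 has made at the transition state.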